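`CC(=O)N(C)c1ccc[n:2][c:1]1[N:7]=[N+:9]=[N-:6]`

Start with what sits around the reacting atoms. The pyridine ring carries an azide on C1, and C1 is the ring carbon right next to the ring nitrogen N2. On the other side of C1 stands a ring carbon bearing an amide nitrogen, and that nitrogen holds a methyl group and an acetyl group. The remaining three ring positions carry hydrogen. The step as drawn is `CC(=O)N(C)c1ccc[n:2][c:1]1[N:7]=[N+:9]=[N-:6]>>CC(=O)N(C)c1ccc[n:2]2[c:1]1[n:7][n:9][n:6]2`.

Follow the azide out from the ring. N7 is the nitrogen bound to C1, N9 is the middle one with the formal plus charge, and N6 is the end one with the formal minus charge. N2 has nothing attached beyond its two ring neighbours. Walk from N2 through C1, N7 and N9 to N6: a bond between the two ends of that chain closes a ring, and the product shows exactly that closure. The product as drawn has a five-membered ring fused onto the six-membered pyridine ring, a tetrazole that shares one carbon-nitrogen edge with it. In the drawing the new ring holds four nitrogens and one carbon. Nothing leaves and nothing comes in: both sides hold the same atoms, and the azide ties back onto its own ring. The formal plus and minus charges of the azide are gone from the product as drawn, and N2 now has three neighbours. How high is the barrier to this ring closure?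

No structure was relaxed in a solvent: each number there rests on single points at the gas-phase geometries and is set against the gas phase; energies are electronic, at B3LYP-D3(BJ)/def2-SVP, the barrier counted from the minimum at the reactant end of the path; 0.5 kcal/mol or less counts as about the same. For this closure the calculation gives a barrier of 19.0 kcal/mol in the gas phase. For acetonitrile, the conductor-like model lowers the barrier by 0.1 kcal/mol; SMD lowers it by 0.9 kcal/mol: the first counts as about the same as in the gas phase. For toluene, the conductor-like model leaves the barrier unchanged to the tenth of a kcal/mol; SMD lowers it by 0.7 kcal/mol: the first counts as about the same as in the gas phase. Between the two solvents in the conductor-like model the barrier differs by 0.1 kcal/mol, which counts as about the same. The acetyl and methyl groups stay as drawn on both sides of the step. By charge is meant the IAO charge. The labelled atoms are the ring carbon C1, the ring nitrogen N2 and the azide nitrogens N7, N9 and N6; at them N2-N6 forms and C1-N7 gains double-bond character. The labelled atoms bear 0.35 e less charge, whatever its sign, at the transition state than at the reactant end of the path. In every 100 steps computed alike whose labelled atoms bear over 0.10 e less charge, signs aside, at the transition state, acetonitrile in the conductor-like model lowers the barrier in 31, raises it in 33 and leaves it about the same in 36: this step belongs to the 36 with about the same barrier; in SMD acetonitrile lowers this step's barrier.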